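The forecaster had the drawn structures, the list of bonds that change, the level, the medium and the question, and it saw no number from the calculation. The step as drawn is `C[C:8](=O)[CH:1](C)/[C:6](N)=[CH:4]/O>>C[C:8](=O)[CH:4](O)/[C:6](N)=[CH:1]\C`. Reading the left side: C8 is the carbonyl carbon of an acetyl group and is bonded to C1, which also carries a methyl group. C1 is bonded to C6, which bears the amino group, and C6 is double-bonded to C4, which bears the hydroxyl group. On the right side C8 sits on C4, next to the hydroxyl group, and the double bond runs from C6 to C1, whose methyl group stays put. So the acetyl group moves from one end of the three-carbon unit to the other. C8-C4 forms, C1-C8 breaks, C1-C6 rises to a double bond and C6-C4 drops to a single bond.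

The forecaster reasoned that this was a shift of an acyl group across an allylic framework. It thought such a shift of a carbon substituent would be intrinsically hard. The migrating carbon would have to be partly bonded to two atoms at once. The forecaster argued that the amino group and the hydroxyl group would push density toward C8 as it moved, and that the carbonyl would accept it. That help should lower the cost somewhat below a bare alkyl shift. Still, the forecaster judged that a gas-phase migration of this kind would remain hard, and it guessed one figure for the barrier. The forecaster reasoned that each end had one ketone and one enamine-type double bond. It concluded that the step should be roughly thermoneutral. A thermoneutral shift should have a nearly symmetric transition state, with both partial bonds long and of comparable length. The forecaster expected C1-C8 to be slightly the longer of the two, and it guessed that the transition state would be central.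

Now the calculation. It has the reacting atoms in a ring of four atoms at the transition state. For the new bond, the optimised structures show a C8-C4 distance of 1.54 Å at the product end of the path and a C8-C4 distance of 1.84 Å at the transition state. The forecast of 2.15 Å for C8-C4 is 0.31 Å longer than the calculated value. For the bond that breaks, the computed geometries have a C1-C8 distance of 1.53 Å at the reactant end of the path and a C1-C8 distance of 1.87 Å at the transition state. The forecast of 2.22 Å for C1-C8 is 0.35 Å longer than the calculated value.

Next, the energy of that saddle point. Barriers are counted from the minimum at the reactant end of the path; unless something else is named they are given in electronic energy, in the gas phase, at ωB97M-V/def2-TZVP//B3LYP-D3(BJ)/def2-SVP. With the saddle point and the minima on both sides kept as optimised at B3LYP-D3(BJ)/def2-SVP, the barrier in electronic energy above the minimum at the reactant end of the path in the gas phase comes to 48.0 kcal/mol at B3LYP-D3(BJ)/def2-SVP, 50.7 kcal/mol at M06-2X/def2-TZVP and 51.2 kcal/mol at ωB97M-V/def2-TZVP. The blind forecast of 38.0 kcal/mol for the barrier in electronic energy above the minimum at the reactant end of the path at ωB97M-V/def2-TZVP//B3LYP-D3(BJ)/def2-SVP in the gas phase lies 13.2 kcal/mol under the calculated value.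

Then the electrons. Charges are IAO charges and bond orders are Wiberg bond orders in the IAO basis, at B3LYP-D3(BJ)/def2-SVP. Now the charges, atom by atom. C8 carries 0.39 e on C8 at the reactant end of the path and 0.33 e on C8 at the transition state. C1 carries -0.14 e on C1 at the reactant end of the path and -0.22 e on C1 at the transition state. C4 carries -0.04 e on C4 at the reactant end of the path and -0.03 e on C4 at the transition state.

On the bonds themselves, the saddle point has a bond order of 0.57 for C8-C4 and a bond order of 0.57 for C1-C8. Along the carbon chain the computed values are a bond order of 1.14 for C1-C6 and a bond order of 1.13 for C6-C4. C8-C4 has covered 62% of the way to its product bond order, and C1-C8 has covered 41% of the way to its product bond order. C8-C4 is further along than C1-C8 at the transition state. The two forming and breaking bonds have made 52% of their change in bond order on average at the transition state. The blind forecast that the transition state would be central holds: this is a central transition state.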